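`C1CC1[NH2+:9][BH3-:3].c1coc([CH:2]=[O:5])n1>>C1CC1[NH:9][BH2:3].c1coc([CH2:2][OH:5])n1`

`C1CC1[NH2+:9][BH3-:3].CCC[CH:2]=[O:5]>>C1CC1[NH:9][BH2:3].CCC[CH2:2][OH:5]`

The pair shown is made of two reactions of a single class: from left to right as drawn, a transfer of two hydrogens from an amine borane to a carbonyl group each time.

The single change between the two reactions is the group on C2: an oxazol-2-yl ring in the oxazol-2-yl member, a propyl chain in the propyl member. In both members the left-hand side holds a cyclopropyl-substituted amine borane, with N9 formally positive and carrying H9 and B3 formally negative and carrying H3, beside an aldehyde whose C2 is doubly bonded to O5. The right-hand side holds a neutral aminoborane, with N9 joined to B3, and a primary alcohol in which C2 bears the former H3 and O5 bears the former H9. The new bonds are H9-O5 and H3-C2; the bonds that are gone are H9-N9 and B3-H3. C2-O5 is drawn double on the left-hand side and single on the right-hand side. The varied group sits directly on C2, an atom whose bonds change, on both sides of each reaction. In the oxazol-2-yl member, the ring carbon between the ring oxygen and the ring nitrogen is bound to C2; in the propyl member, a methylene end of the chain is. N9 and B3 stand in the other molecule on each side.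

Lower means more negative or less positive, and a lower member is named only where the two differ by more than 1.0 kcal/mol; for both members the reaction energy is taken between the separate, relaxed molecules of the two sides, right-hand side less left-hand side; what is compared throughout is the electronic reaction energy in the gas phase; the four numbers rest on the structures optimised at B3LYP-D3(BJ)/def2-SVP.

At B3LYP/def2-SVP the reaction energy of the oxazol-2-yl member is -23.3 kcal/mol and that of the propyl member -21.1 kcal/mol; the difference comes to 2.2 kcal/mol, and the lower value belongs to the oxazol-2-yl member.

Taken at B3LYP-D3(BJ)/def2-SVP, the reaction energy is -22.5 kcal/mol in the oxazol-2-yl member's case and -20.2 kcal/mol in the propyl member's; the oxazol-2-yl member's reaction energy is the lower of the two, by 2.3 kcal/mol.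

Subtracting the oxazol-2-yl member's reaction energy from the propyl member's gives the energy of a formal exchange: the propyl member's reaction forwards, the oxazol-2-yl member's backwards.

The shifts from B3LYP/def2-SVP to B3LYP-D3(BJ)/def2-SVP are +0.8 kcal/mol (the oxazol-2-yl member) and +0.9 kcal/mol (the propyl member); with its sign, the difference is +2.2 kcal/mol before and +2.3 kcal/mol after the change, 0.1 kcal/mol apart.

In this class, where 271 pairs of 249 reactions are counted, a reaction energy shifts by 0.5 kcal/mol in the median, a difference by 0.3 kcal/mol (sizes only); eight in ten differences change by 0.6 kcal/mol at most; a lower member can be named at B3LYP/def2-SVP in 202 pairs: at B3LYP-D3(BJ)/def2-SVP the same member is lower in 187, the other in none, and the call is too close in 15; this pair was itself counted.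

For one more pair from the class, no correction is applied: the difference at B3LYP/def2-SVP is taken over at B3LYP-D3(BJ)/def2-SVP, and eight times out of ten that misses by 0.6 kcal/mol or less; in 187 of the 202 ranked pairs the lower member stays the same; for a single reaction energy the median shift is 0.5 kcal/mol, above the difference's 0.3 kcal/mol yet under two times that; whether either level is right in itself, these counts do not say.

This pair: a change of 0.1 kcal/mol in the difference, within the 0.6 kcal/mol that covers eight pairs in ten; at B3LYP/def2-SVP as at B3LYP-D3(BJ)/def2-SVP, the lower reaction energy belongs to the oxazol-2-yl member.

How often such an estimate holds was counted on some computed cases of the class; for further cases it may hold less often.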